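Question: what does "the barrier" mean for the loss of a nitrogen molecule from `CNC(=O)[C@@H]1C[C@H:6]2[CH:3]=[N:2][C@:4]1(C)[N:5]=[N:9]2`, and which numbers can be quoted for it?

Answer: C4-N5 and N9-C6 have to break. No new connection is drawn between atoms that were unbonded, and the remaining changes lie in the order of bonds already present. N5-N9 rises to a triple bond and leaves as `[N:9]#[N:5]`. C4-N2 rises to a double bond, C6-C3 rises to a double bond, and C3-N2 drops to a single bond. In the reactant, the two nitrogen atoms N5 and N9 bridge C4 and C6, and C4 carries a methyl group. The organic product `CNC(=O)[C@@H]1CC=CN=C1C` is a six-membered ring with one nitrogen atom in it. Only one molecule stands on the reactant side, and one saddle point connects it to the products.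

Two questions remain open. From which point is the climb to this saddle point counted? How high is it when the same geometries are treated at other levels?

For the energies that now enter, the level is ωB97M-V/def2-TZVP//B3LYP-D3(BJ)/def2-SVP in the gas phase and the energies are given in electronic energy, unless something else is named; a barrier is counted from the reactant at its lowest located minimum. For this step the calculation gives a barrier in electronic energy above the reactant at its lowest located minimum at ωB97M-V/def2-TZVP//B3LYP-D3(BJ)/def2-SVP in the gas phase that comes to 12.0 kcal/mol.

The path also has a minimum at its reactant end, which is a starting point of its own. This second starting point comes with a barrier in electronic energy above the minimum at the reactant end of the path at ωB97M-V/def2-TZVP//B3LYP-D3(BJ)/def2-SVP in the gas phase that comes to 12.0 kcal/mol.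

Now the level of theory, with the geometries left untouched. Set side by side, the barrier in electronic energy above the reactant at its lowest located minimum in the gas phase, always with the saddle point and the minima on both sides as optimised at B3LYP-D3(BJ)/def2-SVP, comes to 8.4 kcal/mol at B3LYP-D3(BJ)/def2-SVP, 10.8 kcal/mol at M06-2X/6-311+G(d,p), 10.6 kcal/mol at M06-2X/def2-TZVP and 12.0 kcal/mol at ωB97M-V/def2-TZVP. The geometry's own level serves as the reference for a shift, and two shifts can be stated against it. In the first case, in electronic energy in the gas phase, the change from B3LYP-D3(BJ)/def2-SVP to M06-2X/6-311+G(d,p)//B3LYP-D3(BJ)/def2-SVP raises the barrier, counted from the reactant at its lowest located minimum, by 2.4 kcal/mol. In the second, in electronic energy in the gas phase, the change from B3LYP-D3(BJ)/def2-SVP to M06-2X/def2-TZVP//B3LYP-D3(BJ)/def2-SVP raises the barrier, counted from the reactant at its lowest located minimum, by 2.2 kcal/mol.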